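What do the drawn structures show, read with no number at hand? The reactant `Cc1c[nH:1][c:7]([NH2:8])c1` is a five-membered ring with a ring nitrogen, N1, that already bears a hydrogen. Next to N1 stands the ring carbon C7, and C7 bears the exocyclic amino nitrogen N8. A methyl group sits on a ring carbon that is bonded to neither N1 nor C7. In the product `CC1=C[C:7](=[NH:8])[NH2+:1][CH-]1` the former H8 stands on N1, which now holds two hydrogens and a formal positive charge, and a ring carbon next to N1 holds a formal negative charge. N8-H8 breaks. N1-H8 forms. C7-N8 rises to a double bond. The atoms N1, C7, N8 and H8 make up a ring of four atoms at the transition state.

What would one expect from this alone? The forecaster reasoned that the hydrogen has to cross between two nitrogens held on the same carbon, with no second molecule to hand it over. It reasoned that such a crossing should be costly, and that the separated charges of the product should add to the cost. The forecaster judged that the remote methyl group could not make up for this. The forecaster expected the product to lie above the reactant, and it inferred that the transition state should come late. It guessed that N8-H8 would give way before N1-H8 takes hold. The forecaster thought that a single hydrogen moving once should leave nothing to divide the path into separate events.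

What has to be fixed before any number can be weighed? For the energies, the level is B3LYP-D3(BJ)/def2-SVP in the gas phase and the energies are given in electronic energy, unless something else is named; a barrier is counted from the minimum at the reactant end of the path. For the bonds, the charges are IAO charges and the bond orders are of Wiberg's kind, in the IAO basis.

Where does H8 stand on the way up, and what has been paid there? In the calculation, 22% into the stretch of the path in which the bonds change, the electronic energy at B3LYP-D3(BJ)/def2-SVP in the gas phase stands at 50.7 kcal/mol above the minimum at the reactant end of the path; N1-H8 is 1.63 Å long (bond order 0.12), N8-H8 is 1.09 Å long (0.76).

The next thing to know is where the top lies. The calculation places it plainly: the transition state lies at 54% of the stretch of the path in which the bonds change. On that position, the blind forecast that the transition state would be late does not hold: judged by how far the bond changes have come, the transition state is central.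

How high is the top? The calculation gives a 73.8 kcal/mol barrier in electronic energy above the minimum at the reactant end of the path at B3LYP-D3(BJ)/def2-SVP in the gas phase. Would a second functional with another basis tell something else? On the same geometry it gives a 75.0 kcal/mol barrier in electronic energy above the minimum at the reactant end of the path at ωB97M-V/def2-TZVP//B3LYP-D3(BJ)/def2-SVP in the gas phase. As for the height, the blind forecast of 48.0 kcal/mol for the barrier in electronic energy above the minimum at the reactant end of the path at B3LYP-D3(BJ)/def2-SVP in the gas phase came out 25.8 kcal/mol too low.

What remains to look at beyond the top is how H8 sits between its two nitrogens on the product side. In the calculation, 74% into the stretch of the path in which the bonds change, the electronic energy at B3LYP-D3(BJ)/def2-SVP in the gas phase stands at 67.1 kcal/mol above the minimum at the reactant end of the path; N1-H8 is 1.10 Å long (bond order 0.70), N8-H8 is 1.65 Å long (0.15).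

Do the two bonds to H8 change one by one? For one of them, N8-H8 reaches half of its change at 48% of the stretch of the path in which the bonds change. For its partner, N1-H8 reaches half of its change at 51% of that stretch. On the sequence, the blind forecast that N8-H8 would change before N1-H8 along the path stays open: the calculation does not settle it.

And does the path divide anywhere between its two ends? On its shape, the forecast that the path would run in one stage holds: the path has a single stage.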